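`CC[S@@:1]([CH2:7][CH3:9])=[N:3]S(=O)(=O)c1ccccc1F`

Two ethyl groups sit on the sulfur S1 of the reactant, and S1 carries a double bond to the nitrogen N3. On N3 sits a sulfonyl group, whose sulfur is joined to two oxygens and to a benzene ring with a fluorine on the carbon next to the point of attachment. The reaction as drawn is `CC[S@@:1]([CH2:7][CH3:9])=[N:3]S(=O)(=O)c1ccccc1F>>[CH2:9]=[CH2:7].CC[S:1][NH:3]S(=O)(=O)c1ccccc1F`. The step drawn here, read from left to right, is a syn elimination of a sulfilimine over five centres, the nitrogen taking the beta hydrogen, giving an alkene and a sulfenamide. C7 is the methylene carbon of one ethyl group, bonded directly to S1. C9 is the methyl carbon of that same ethyl group, and H9 is one of its three hydrogens. The five atoms in play are N3, S1, C7, C9 and H9. H9 passes from C9 to N3: the H9-C9 bond breaks and the H9-N3 bond forms. The C7-S1 bond breaks as well, and that takes the two-carbon fragment off the sulfur. C9-C7 rises to a double bond, and the two carbons leave as ethene, `[CH2:9]=[CH2:7]`, with two hydrogens on each carbon. The sulfur-nitrogen link, drawn double in the reactant, is drawn single in the other product, `CC[S:1][NH:3]S(=O)(=O)c1ccccc1F`. There S1 carries one ethyl group, and N3 carries the former H9 and the sulfonyl group. No formal charge is drawn on any atom on either side. The zero of every barrier is the reactant at its lowest located minimum; one level serves throughout, B3LYP-D3(BJ)/def2-SVP, and the energies are electronic; the structures are the gas-phase ones throughout, and a solvent model is laid on them in single-point calculations. This step's barrier is 22.9 kcal/mol in the gas phase and 25.6 kcal/mol in a conductor-like polarizable continuum model of acetonitrile: a change of +2.7 kcal/mol. Looking at all 75 counted steps of this class, the barrier shifts by a median of +3.2 kcal/mol, in eight of ten steps by +1.2 kcal/mol to +4.6 kcal/mol; this step is one of the counted; it lies within that span. Turning to a further step of this class, add 3.2 kcal/mol to the value in the gas phase, and the result estimates that step's barrier in the conductor-like model of acetonitrile; the margin that goes with the estimate is 2.0 kcal/mol, the span's greatest distance from the median; that margin is on the change of medium alone; the margin of this class is larger than half of its median shift (2.0 kcal/mol against 3.2 kcal/mol): in eight of ten counted steps the barrier shifts the same way, by +1.2 kcal/mol at one end and +4.6 kcal/mol at the other. Taking this step as the case, 22.9 kcal/mol plus 3.2 kcal/mol is 26.1 kcal/mol, while the conductor-like model of acetonitrile gives 25.6 kcal/mol, so that 0.5 kcal/mol lies between the two, inside the margin; the barrier in the gas phase, left as it is, lies 2.7 kcal/mol from the value computed in the conductor-like model of acetonitrile. This step's gas-phase barrier is better taken from ωB97M-V/def2-TZVP, which on the same geometries gives 34.2 kcal/mol.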